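I start with what is drawn. The open chain is `C/[C:3](N)=[C:7](O)\[CH:6]=[N:9]/O`. C3 carries a methyl group and an amino group. C7, its neighbour, carries a hydroxyl group. C6 bears only a hydrogen. N9 at the other end carries a hydroxyl group of its own. The product is `C[C@:3]1(N)[N:9](O)[CH:6]=[C:7]1O`, a ring of four atoms as drawn.

Now the bonds. C3-N9 forms, and that joins the two ends of the chain. C7-C3 drops to a single bond. C7-C6 rises to a double bond. C6-N9 drops to a single bond. I commit to that list and move on.

What would one expect from the structures alone? The forecaster reasoned that a conjugated open chain is traded for a small ring with a single isolated double bond. It reasoned that the new bond to nitrogen could not repay what is given up. The forecaster thought the amino and hydroxyl groups would stabilise the open chain more than the ring. It reasoned that lone pairs on the amino nitrogen, the ring nitrogen and its oxygen would be pushed close in the product. The nitrogen end was thought to be a weaker nucleophile with its hydroxyl group attached. The product should therefore lie well above the reactant. From that the forecaster inferred a transition state like the product, with the ring all but closed. It expected no intermediate and no second event, just one continuous motion.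

Now I walk the path. I need conventions before any figure: unless something else is named, an energy here is an electronic energy at B3LYP-D3(BJ)/def2-SVP in the gas phase, and a barrier is counted from the minimum at the reactant end of the path. Also, bond orders are Wiberg bond orders in the IAO basis and charges are IAO charges.

I look at the two chain ends near the start of the stretch. There, 3% into the stretch of the path in which the bonds change, the electronic energy at B3LYP-D3(BJ)/def2-SVP in the gas phase stands at 39.7 kcal/mol above the minimum at the reactant end of the path; C3-N9 is 2.61 Å long (bond order 0.11).

Where is the top? The calculation answers that the transition state lies at 43% of the stretch of the path in which the bonds change. On its position: the blind forecast that the transition state would be late does not hold: judged by how far the bond changes have come, the transition state is early.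

How high is it? At the top I find a barrier in electronic energy above the minimum at the reactant end of the path at B3LYP-D3(BJ)/def2-SVP in the gas phase that comes to 52.0 kcal/mol. A second level on the same geometry yields a barrier in electronic energy above the minimum at the reactant end of the path at ωB97M-V/def2-TZVP//B3LYP-D3(BJ)/def2-SVP in the gas phase that comes to 53.2 kcal/mol. As for the height, the blind forecast of 40.0 kcal/mol for the barrier in electronic energy above the minimum at the reactant end of the path at B3LYP-D3(BJ)/def2-SVP in the gas phase came out 12.0 kcal/mol too low.

Next I ask how far along the new bond stands midway. In the computed bond orders, C3-N9 is half changed at 52% of the stretch of the path in which the bonds change.

Then I look at the ring near the product end. By then, 96% into the stretch of the path in which the bonds change, the electronic energy at B3LYP-D3(BJ)/def2-SVP in the gas phase stands at 34.3 kcal/mol above the minimum at the reactant end of the path; C3-N9 is 1.71 Å long (bond order 0.79).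

One question is left, the shape of the path. The blind forecast that the path would run in one stage holds: along the path the bonds change in one stage.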